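`C[C:7](Cl)=[C:9]=O.FC(F)(F)C=[C:3]=[O:4]`

What barrier does this step have, how long are its forming bonds at the transition state, and where on the path does that transition state stand?

On seeing the structures, the forecaster thought that the trifluoromethyl group would make C3 a very good electrophile and O4 a rather poor nucleophile. The forecaster reasoned that the methyl group and the chlorine would leave C7 as the nucleophilic end of the other molecule. The natural opening event should therefore be attack of C7 on C3. Ring closure by O4 onto C9 was expected to trail well behind that attack. The forecaster pictured a transition state with C7-C3 partly formed and C9-O4 still long. It guessed a figure for each of these two lengths. It reasoned that the good match of nucleophile and electrophile would help the barrier. It also reasoned that the cost of closing the ring would be paid after the transition state. It guessed a figure for the barrier above the weakly bound complex. With one bond partly formed and the other scarcely begun, the transition state should sit on the early side of the path.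

As drawn, from left to right, this step is a [2+2] cycloaddition of two ketenes to a 4-alkylidene beta-lactone (the diketene type). Partner A is `C[C:7](Cl)=[C:9]=O`, which bears C7 and C9, and partner B is `[O:4]=[C:3]=CC(F)(F)F`, which bears C3 and O4. The drawn product has a four-membered ring. In that ring C7 is joined to C9 and to C3, and O4 is joined to C9 and to C3, so C7-C3 and C9-O4 are the new bonds. C7 keeps its methyl group and its chlorine, and C3 carries a double bond to the carbon that bears the trifluoromethyl group. C7-C9 drops to a single bond, and so does C3-O4.

What sort of saddle point connects the two ends? It has a single imaginary frequency of 410i cm-1, and the path runs in one stage. The optimised structure has C7-C3 at 1.90 Å at the transition state. The forecast of 2.05 Å for C7-C3 is 0.15 Å longer than the calculated value and counts as a hit. On the oxygen side of the ring, the same structure has C9-O4 at 2.38 Å. The forecast of 2.55 Å for C9-O4 is 0.17 Å longer than the calculated value. The product minimum has C7-C3 at 1.52 Å at the product end of the path and C9-O4 at 1.40 Å.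

The charges are IAO charges and the bond orders are of Wiberg's kind, in the IAO basis, at B3LYP-D3(BJ)/def2-SVP. How far have the bonds come at the saddle point? The structure shows C7-C3 with a bond order of 0.48 at the transition state and C9-O4 with a bond order of 0.10. Beside them stand C7-C9 with a bond order of 1.26 and C3-O4 with a bond order of 1.63. C7-C3 has covered 49% of the way to its product bond order, and C9-O4 has covered 10% of the way to its product bond order. On average the two forming bonds stand at 30% of their change in bond order. The blind forecast that the transition state would be early holds: the transition state is early.

What does the motion across the saddle point consist of? Of the stretching of the two forming bonds in the imaginary mode, C7-C3 makes up 71%. How do the frontier orbitals of the two partners lie? Partner A has the HOMO of partner A at -6.2 eV at B3LYP-D3(BJ)/def2-SVP and the LUMO of partner A at -1.9 eV at B3LYP-D3(BJ)/def2-SVP. Partner B has the HOMO of partner B at -7.6 eV at B3LYP-D3(BJ)/def2-SVP and the LUMO of partner B at -2.0 eV at B3LYP-D3(BJ)/def2-SVP. The gap from the HOMO of partner B to the LUMO of partner A at B3LYP-D3(BJ)/def2-SVP, 5.7 eV, is larger than the gap from the HOMO of partner A to the LUMO of partner B at B3LYP-D3(BJ)/def2-SVP, 4.2 eV. Where does the charge go? Partner A has given up 0.40 e of charge at the transition state, and partner B has taken up 0.40 e of charge at the transition state.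

Energies come next. Unless something else is named, an energy here is an electronic energy at ωB97M-V/def2-TZVP on geometries from B3LYP-D3(BJ)/def2-SVP in the gas phase, and a barrier is counted from the complex of the two partners. Which partner pays the greater price for its change of shape? The electronic distortion energy of partner A at B3LYP-D3(BJ)/def2-SVP in the gas phase, 12.9 kcal/mol, is smaller than that of partner B, 23.7 kcal/mol. Against that distortion stands an electronic interaction energy of -21.3 kcal/mol between the two distorted partners at the transition state at B3LYP-D3(BJ)/def2-SVP in the gas phase. Over the whole step the calculation arrives at a reaction energy of -30.4 kcal/mol in electronic energy between the minima at the two ends of the path at ωB97M-V/def2-TZVP//B3LYP-D3(BJ)/def2-SVP in the gas phase.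

Does a continuum medium move the barrier? Going from the gas phase to the SMD (solvation model based on density) continuum model of acetonitrile at B3LYP-D3(BJ)/def2-SVP, in electronic energy, lowers the barrier, counted from the separated molecules, by 1.9 kcal/mol. Going from the gas phase to the SMD (solvation model based on density) continuum model of toluene at B3LYP-D3(BJ)/def2-SVP, in electronic energy, moves the barrier, counted from the separated molecules, by 0.6 kcal/mol, which counts as about the same.

How high is the climb in the gas phase, then? Keeping the structures of the saddle point and of the minima on both sides as B3LYP-D3(BJ)/def2-SVP gave them, the barrier in electronic energy above the complex of the two partners in the gas phase is 20.7 kcal/mol at B3LYP-D3(BJ)/def2-SVP, 22.4 kcal/mol at B3LYP/6-31G(d), 22.0 kcal/mol at B3LYP-D3(BJ)/def2-TZVP, 18.6 kcal/mol at PBE0-D3(BJ)/def2-SVP and 21.9 kcal/mol at ωB97M-V/def2-TZVP. The blind forecast of 22.0 kcal/mol for the barrier in electronic energy above the complex of the two partners at ωB97M-V/def2-TZVP//B3LYP-D3(BJ)/def2-SVP in the gas phase lies 0.1 kcal/mol over the calculated value and counts as a hit.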